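`C[N+:2](=[CH2:5])[CH2-:6].C[C:10]#[CH:1]`

What does an acetyl group on C5 do to the barrier of this cycloaddition with propyne?

Start with the drawings. In the hydrogen member the three-atom partner is `[CH2:5]=[N+:2]([CH2-:6])C`: N2 stands in the middle and carries a methyl group, and C5 and C6 are the two carbon ends, each a methylene end. In the acetyl member the partner is `[CH2-:6]/[N+:2](C)=[CH:5]\[C:3](C)=[O:8]`: C5 carries one hydrogen and the acetyl group, joined through C3, and N2 and C6 stay as they were. The other partner in both is propyne, `[CH:1]#[C:10]C`, with a hydrogen on C1 and the methyl group on C10. Two bonds form in the step, C5-C1 and C6-C10, and a five-membered ring closes with its double bond between C1 and C10. The change sits directly on C5, an atom that gains a bond.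

The forecaster reasoned that the hydrogen member's partner would hold its filled orbital high, close to the empty orbital of propyne. It reasoned that the acetyl group would spread out the negative charge and stabilise the partner before propyne arrives. The forecaster expected the same group to pull the filled orbital down and widen the gap to propyne's empty orbital. The forecaster concluded that the hydrogen member would have the lower barrier and guessed a size for the gap between the two.

Barriers are counted from the separated molecules; unless something else is named they are given in electronic energy, in the gas phase, at ωB97M-V/def2-TZVP//B3LYP-D3(BJ)/def2-SVP. On the order of the two members: the blind forecast that the hydrogen member would have the lower barrier holds: the barrier in electronic energy above the separated molecules at ωB97M-V/def2-TZVP//B3LYP-D3(BJ)/def2-SVP in the gas phase for the hydrogen member, 1.6 kcal/mol, is lower than that for the acetyl member, 8.4 kcal/mol. The blind forecast of 4.0 kcal/mol for the gap by which the hydrogen member would lie below the other, both barriers taken in electronic energy above the separated molecules at ωB97M-V/def2-TZVP//B3LYP-D3(BJ)/def2-SVP in the gas phase, came out 2.8 kcal/mol too small. From one member to the other, the barrier in electronic energy above the separated molecules at ωB97M-V/def2-TZVP//B3LYP-D3(BJ)/def2-SVP in the gas phase of the acetyl member lies 6.8 kcal/mol above that of the hydrogen member.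

Next look at the two transition states, bond by bond. The bond orders are of Wiberg's kind, in the IAO basis, at B3LYP-D3(BJ)/def2-SVP. The transition state is early in both members.

The group sits on C5, and the bond to ask about next is the one that forms there, C5-C1. The two members are about the same in the C5-C1 distance and the share of its change in bond order that C5-C1 has made, all at the transition state. Now go to the other end of the partner, where C6 meets C10 of propyne. C6-C10 at the transition state of the hydrogen member, 2.52 Å, is longer than that bond at the transition state of the acetyl member, 2.28 Å, and the share of its change in bond order that C6-C10 has made at the transition state of the hydrogen member, 18%, is smaller than that at the transition state of the acetyl member, 29%.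

Then read each member on its own. In the hydrogen member, C5-C1 at the transition state of the hydrogen member, 2.51 Å, and C6-C10, 2.52 Å, are about the same, and C5-C1 and C6-C10 are about equally far along at the transition state of the hydrogen member. In the acetyl member, C6-C10 at the transition state of the acetyl member, 2.28 Å, is shorter than C5-C1, 2.48 Å.

That leaves the end of the step, the closed five-membered ring with its one double bond. The reaction energy in electronic energy between the separate, relaxed molecules of the two sides at ωB97M-V/def2-TZVP//B3LYP-D3(BJ)/def2-SVP in the gas phase for the hydrogen member, -86.0 kcal/mol, is lower than that for the acetyl member, -70.4 kcal/mol.

Does the C6-C10 distance at the transition state go along with the barrier here?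

In this pair the lower barrier in electronic energy above the separated molecules at ωB97M-V/def2-TZVP//B3LYP-D3(BJ)/def2-SVP in the gas phase goes with the longer C6-C10 distance at the transition state.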